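Look at the ring on the left of `CO[C:2]1=[CH:4][CH2:10][CH:3]=[C:7](C)[CH2:6]1>>CO[c:2]1[cH:4][cH:10][cH:3][c:7](C)[cH:6]1.[H][H]`: a methoxy group sits on C2, a methyl group sits on C7, and these two carbons flank C6. C10 stands between C4 and C3, and each of those carries only a hydrogen. So one of our two ring methylenes has both substituted carbons beside it, and the other has neither.

The step drawn here, read from left to right, is a loss of dihydrogen from a cyclohexa-1,4-diene to an arene.

The bonds C6-H6 and C10-H10 break, and H10-H6 forms, so the two hydrogens leave as one molecule of dihydrogen. The methoxy and methyl groups stay on C2 and C7 of a six-membered ring that is now an arene.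

What should we make of that before we touch a number? The forecaster reasoned that both carbon-hydrogen bonds break in a single saddle point. It expected the new hydrogen-hydrogen bond to be only partly formed there. The forecaster judged that this cost should set the barrier. The forecaster reasoned that the two donor groups would lower that barrier a bit. For the overall balance, the forecaster reasoned that the new arene ring would roughly pay for trading two carbon-hydrogen bonds for one hydrogen-hydrogen bond. It expected the two donor groups to tilt the balance slightly downhill.

Now we want a number for the climb. What follows is electronic energy at ωB97M-V/def2-TZVP on geometries from B3LYP-D3(BJ)/def2-SVP in the gas phase wherever nothing else is named, with each barrier counted from the reactant at its lowest located minimum. For the saddle point of this step we write up a barrier in electronic energy above the reactant at its lowest located minimum at ωB97M-V/def2-TZVP//B3LYP-D3(BJ)/def2-SVP in the gas phase that comes to 53.2 kcal/mol. The blind forecast of 47.0 kcal/mol for the barrier in electronic energy above the reactant at its lowest located minimum at ωB97M-V/def2-TZVP//B3LYP-D3(BJ)/def2-SVP in the gas phase was 6.2 kcal/mol too low.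

Next we leave every geometry where it stands and change only the method that prices it. On the geometries optimised at B3LYP-D3(BJ)/def2-SVP, the saddle point's and those of the minima on both sides, the barrier in electronic energy above the reactant at its lowest located minimum in the gas phase comes to 49.2 kcal/mol at B3LYP-D3(BJ)/def2-SVP, 51.9 kcal/mol at B3LYP-D3(BJ)/6-31G(d), 49.4 kcal/mol at PBE0-D3(BJ)/def2-SVP and 53.2 kcal/mol at ωB97M-V/def2-TZVP. We hold two of those against the level that made the geometries. In electronic energy in the gas phase, the change from B3LYP-D3(BJ)/def2-SVP to B3LYP-D3(BJ)/6-31G(d)//B3LYP-D3(BJ)/def2-SVP raises the barrier, counted from the reactant at its lowest located minimum, by 2.7 kcal/mol. In electronic energy in the gas phase, the change from B3LYP-D3(BJ)/def2-SVP to PBE0-D3(BJ)/def2-SVP//B3LYP-D3(BJ)/def2-SVP moves the barrier, counted from the reactant at its lowest located minimum, by 0.2 kcal/mol, which counts as about the same.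

Then the surroundings get their turn, one solvent at a time, each in two continuum models. For the first solvent, going from the gas phase to a conductor-like polarizable continuum model of acetonitrile at B3LYP-D3(BJ)/def2-SVP, in electronic energy, moves the barrier, counted from the reactant at its lowest located minimum, by 0.6 kcal/mol, which counts as about the same, and going from the gas phase to the SMD (solvation model based on density) continuum model of acetonitrile at B3LYP-D3(BJ)/def2-SVP, in electronic energy, moves the barrier, counted from the reactant at its lowest located minimum, by 0.4 kcal/mol, which counts as about the same. For the second solvent, going from the gas phase to a conductor-like polarizable continuum model of toluene at B3LYP-D3(BJ)/def2-SVP, in electronic energy, moves the barrier, counted from the reactant at its lowest located minimum, by 0.3 kcal/mol, which counts as about the same, and going from the gas phase to the SMD (solvation model based on density) continuum model of toluene at B3LYP-D3(BJ)/def2-SVP, in electronic energy, moves the barrier, counted from the reactant at its lowest located minimum, by 0.0 kcal/mol, which counts as about the same.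

Where does the step leave us? We stand at the other end of the path, with an arene and a molecule of dihydrogen. The step ends with a 3.5 kcal/mol reaction energy in electronic energy between the minima at the two ends of the path at ωB97M-V/def2-TZVP//B3LYP-D3(BJ)/def2-SVP in the gas phase. The board also carries a 0.6 kcal/mol reaction energy in electronic energy between the minima at the two ends of the path at B3LYP-D3(BJ)/def2-SVP in the gas phase. We close with a 4.7 kcal/mol reaction energy in electronic energy between the separate, relaxed molecules of the two sides at ωB97M-V/def2-TZVP//B3LYP-D3(BJ)/def2-SVP in the gas phase. The blind forecast of -3.0 kcal/mol for the reaction energy in electronic energy between the separate, relaxed molecules of the two sides at ωB97M-V/def2-TZVP//B3LYP-D3(BJ)/def2-SVP in the gas phase was 7.7 kcal/mol too low.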